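Two new bonds have to be made in `O=C1CC/[N+:8](=[CH:3]/C2CCC2)[N-:7]1.C[CH:4]=[O:6]>>C[C@H:4]1[N:7]2C(=O)CC[N:8]2[C@@H:3](C2CCC2)[O:6]1`: C3-O6 and N7-C4. C3-N8 drops to a single bond. O6-C4 drops to a single bond as well. I commit to that list and read the structures next.

The molecule on the left is a five-membered ring. It holds a carbonyl group, two methylene groups, N7 and N8. N8 carries the positive formal charge and N7 the negative one. C3 is double-bonded to N8 and bears a cyclobutyl ring. The other molecule has a methyl group on C4, and C4 is double-bonded to O6. So C3 pairs with O6, and N7 pairs with C4. The product as drawn has two five-membered rings that share the nitrogen-nitrogen bond.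

The step drawn here, read from left to right, is a 1,3-dipolar cycloaddition of an azomethine imine to a carbonyl group.

Now I fix the structures. The saddle point and the minima on both sides were optimised at B3LYP-D3(BJ)/def2-SVP in gas phase. The shape of this transition state is exo. Every other level I look at is a single point on those geometries.

Two things are open. How high is the barrier at the geometry's own level, and what separates the two sides in energy? And how far does each number differ at another level?

Here the level is B3LYP-D3(BJ)/def2-SVP in the gas phase, energies are told in electronic energy and a barrier is measured from the separated molecules, save where something else is named. For the saddle point the calculation finds a barrier of 2.1 kcal/mol at B3LYP-D3(BJ)/def2-SVP in the gas phase, in electronic energy, above the separated molecules. For the whole step I write down a -24.7 kcal/mol reaction energy at B3LYP-D3(BJ)/def2-SVP in the gas phase, in electronic energy, between the separate, relaxed molecules of the two sides.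

I take the basis sets one after another. My next level is B3LYP-D3(BJ)/def2-TZVP. How high is the saddle point here? On those same geometries the calculation gives a barrier of 7.9 kcal/mol at B3LYP-D3(BJ)/def2-TZVP//B3LYP-D3(BJ)/def2-SVP in the gas phase, in electronic energy, above the separated molecules. The whole step comes to a -15.9 kcal/mol reaction energy at B3LYP-D3(BJ)/def2-TZVP//B3LYP-D3(BJ)/def2-SVP in the gas phase, in electronic energy, between the separate, relaxed molecules of the two sides. Set against B3LYP-D3(BJ)/def2-SVP, B3LYP-D3(BJ)/def2-TZVP//B3LYP-D3(BJ)/def2-SVP raises the barrier, counted from the separated molecules, by 5.8 kcal/mol; both barriers are in electronic energy in the gas phase.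

Now another basis set family, with the dispersion term still in the name. The next level is B3LYP-D3(BJ)/6-31G(d). Here the saddle point stands at a barrier of 2.0 kcal/mol at B3LYP-D3(BJ)/6-31G(d)//B3LYP-D3(BJ)/def2-SVP in the gas phase, in electronic energy, above the separated molecules. For the whole step I note a -23.5 kcal/mol reaction energy at B3LYP-D3(BJ)/6-31G(d)//B3LYP-D3(BJ)/def2-SVP in the gas phase, in electronic energy, between the separate, relaxed molecules of the two sides. Set against B3LYP-D3(BJ)/def2-SVP, B3LYP-D3(BJ)/6-31G(d)//B3LYP-D3(BJ)/def2-SVP moves the barrier, counted from the separated molecules, by 0.1 kcal/mol: the two values count as about the same; both barriers are in electronic energy in the gas phase.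

One name remains, and it carries that basis set with the dispersion term gone from it. I turn to B3LYP/6-31G(d). The saddle point now comes out with a barrier of 10.0 kcal/mol at B3LYP/6-31G(d)//B3LYP-D3(BJ)/def2-SVP in the gas phase, in electronic energy, above the separated molecules. The whole step stands at a -16.5 kcal/mol reaction energy at B3LYP/6-31G(d)//B3LYP-D3(BJ)/def2-SVP in the gas phase, in electronic energy, between the separate, relaxed molecules of the two sides. Set against B3LYP-D3(BJ)/def2-SVP, B3LYP/6-31G(d)//B3LYP-D3(BJ)/def2-SVP raises the barrier, counted from the separated molecules, by 7.9 kcal/mol; both barriers are in electronic energy in the gas phase. Outside that comparison, ωB97M-V/def2-TZVP, which benchmarks usually find more accurate, gives this step a reaction energy of -27.1 kcal/mol on the same geometries. ωB97M-V/def2-TZVP also gives this step a barrier of 3.7 kcal/mol, though there it is not clearly the better level.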